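Two drawings to start from: `C[C:12]1=[C:8](N)[C:2](=O)[CH2:3]C1>>C[C:12]1([C:8](N)=[C:2]=O)C[CH2:3]1` and `O=C[C@@H]1[O:10][CH2:1][CH2:5]1>>O=C[C@H]([O+:10]=[CH-:1])[CH3:5]`. Do the barriers of the ring contraction of an aminocyclopentenone to a cyclopropyl ketene and of the opening of an oxetane aldehyde with a hydrogen shift lie close to each other, in electronic energy and again in the free energy at the end of the series?

A sceptic reads the structures atom by atom and takes no name on trust. The first reaction starts from `C[C:12]1=[C:8](N)[C:2](=O)[CH2:3]C1`. It is a five-membered ring made of carbon alone. Going round it, C12 carries a methyl group and is doubly bonded to C8. C8 carries an amino group. C2 is the carbonyl carbon, with its oxygen outside the ring. C3 is a methylene group next to the carbonyl carbon, and an unlabelled methylene group links C3 back to C12. The hydrogens can be located one by one: three on the methyl group, two on nitrogen, two on each methylene group. Not one of them sits on C12, C8 or C2, and C3 keeps both of its own.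

Now the changes. C3-C2 breaks: the methylene group leaves the carbonyl carbon. C3-C12 forms: the same methylene group attaches to the carbon that bears the methyl group. C8-C12 drops to a single bond, and C2-C8 rises to a double bond. The product is `C[C:12]1([C:8](N)=[C:2]=O)C[CH2:3]1`. It holds a three-membered carbon ring where the five-membered one stood. C12, C3 and the unlabelled methylene group make it up, and C12 still bears its methyl group. Outside the ring stands what was not there at the start: C8, with its amino group, doubly bonded to C2, which is in turn doubly bonded to oxygen, a ketene unit. At the saddle point the reacting atoms form a ring of four atoms.

The second reaction starts from `O=C[C@@H]1[O:10][CH2:1][CH2:5]1`. It is a four-membered ring with one oxygen in it, an oxetane. O10 is the ring oxygen. C1 is the methylene group next to it, and one of its two hydrogens is H1. C5 is the next methylene group. The fourth ring atom is an unlabelled stereocentre, bonded to both O10 and C5, and it carries an aldehyde group. The hydrogens: one on the aldehyde group, one on the stereocentre, two on C1, two on C5.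

C5-C1 breaks, and the ring is open. C1-H1 breaks and C5-H1 forms: the hydrogen passes from one carbon to its neighbour. C1-O10 rises to a double bond. The product is `O=C[C@H]([O+:10]=[CH-:1])[CH3:5]`, an open chain. C5 has become a methyl group. C1 keeps one hydrogen, has O10 as its one remaining heavy neighbour, and is drawn with a formal negative charge, while O10 is drawn with a formal positive one. The aldehyde group and the stereocentre stand as they stood. Three of the four named atoms form a ring at the saddle point, and a bond that changes lies outside it.

Side by side, the drawings show likenesses. Each reactant is one ring with a carbonyl group. Each gives up one carbon-carbon bond of the ring, and in each a neighbouring single bond becomes a double bond. They also show much that is unlike. The first reaction has a nitrogen and an all-carbon ring, the second an ether oxygen in the ring. The first ends with a ring again, the second with a chain. The first uses its carbonyl carbon, the second leaves its aldehyde group alone. Formal charges appear in the second product and in neither structure of the first reaction. Sorting the changing bonds by their ends, one or more of the bonds that form or break in the second reaction end at a hydrogen atom, in the first reaction none does; both start from one molecule and end as one.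

All barriers here stand at ωB97M-V/def2-TZVP on geometries from B3LYP-D3(BJ)/def2-SVP in the gas phase; each barrier is counted from the minimum at the reactant end of the path. Temperature 298.15 K; zero-point and thermal terms from a frequency calculation at B3LYP-D3(BJ)/def2-SVP. The barrier of the first reaction, kind by kind, in kcal/mol: 86.4 (electronic energy), 83.7 (with zero-point energy), 83.8 (enthalpy), 83.9 (free energy, harmonic, 1 atm), 83.8 (free energy, low modes after Grimme, 1 M). For the second reaction, in kcal/mol: 87.1 in electronic energy, 82.8 with zero-point energy, 82.8 as an enthalpy, 83.2 as a free energy (harmonic, 1 atm), 82.9 as a free energy (low modes after Grimme, 1 M). From 1 atm to 1 M neither free-energy barrier moves: in each reaction one species becomes one saddle point. The low modes' treatment after Grimme moves the first reaction's barrier by about -0.2 and the second's by about -0.3 kcal/mol in the last step, apart from the standard state.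

For the hydrogen shift and the ring contraction in turn, adding zero-point energy moves the second reaction's barrier by -4.3 and the first reaction's by -2.7 kcal/mol: the second reaction's step is the lower by 1.6 kcal/mol. Counting the bonds to hydrogen off each drawing leads to a check: the first reaction has nine modes above 2,500 cm-1 in the reactant and nine at the saddle point; the second has six and five; in both the first count equals the number of bonds to hydrogen atoms. Split along the same line, the modes above 2,500 cm-1 move the first reaction's barrier by +0.4 and the second's by -4.6 kcal/mol: the second reaction's part is the lower by 5.0 kcal/mol; all other modes together move the first's by -3.1 and the second's by +0.3 kcal/mol. Placed among other pairs, the zero-point step is the lower where a hydrogen is among the atoms whose bonds form or break, as in 79 of 100 pairs of this kind. In the second reaction the bond to hydrogen that is being broken has lost its stiff stretch at the saddle point: that motion has become the way over the barrier; half a quantum of a stretch near 3,000 cm-1, some 4 kcal/mol, is no longer there to be paid. Next, the ring contraction among reactions of its own build: the first reaction's zero-point step, -2.7 kcal/mol, lies between the first and the last tenth of the 2,894 reactions from one molecule with no hydrogen among the atoms whose bonds form or break, whose changing bonds close a ring of four: median -1.9, first and last tenth -3.3 and -0.8 kcal/mol. The hydrogen shift has relatives too: among the 830 reactions from one molecule, where a hydrogen goes from carbon to carbon, the zero-point step has a median of -3.7 and its first and last tenth at -5.2 and -2.7 kcal/mol: the second reaction's, -4.3 kcal/mol, lies between these two tenths. Back to the question asked of the cyclopentenone and the oxetane: the two barriers lie within 1.0 kcal/mol of each other at both ends of the series, in electronic energy and in free energy (low modes after Grimme, 1 M).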